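`[CH2:2]=[O+:3][O-:5].CC(C)(C)[CH:9]=[CH2:6]>>CC(C)(C)[CH:9]1[CH2:2][O:3][O:5][CH2:6]1`

`[CH2:2]=[O+:3][O-:5].Clc1cccc([CH:9]=[CH2:6])c1>>Clc1cccc([CH:9]2[CH2:2][O:3][O:5][CH2:6]2)c1`

The two reactions shown share their class: either one, taken from left to right as drawn, is a 1,3-dipolar cycloaddition of a carbonyl oxide to an alkene.

The single change between the two structures is the group on C9: a tert-butyl group in the tert-butyl member, a 3-chlorophenyl group in the 3-chlorophenyl member. On the left-hand side of each reaction stand two separate molecules, the carbonyl oxide and the alkene. In the carbonyl oxide C2 is double-bonded to O3, which carries a positive formal charge, and O3 is bonded to O5, which carries a negative one. In the alkene C9 is double-bonded to C6. On the right-hand side of each stands one molecule with a five-membered ring of three carbons and two oxygens. In ring sequence its atoms are C9, C2, O3, O5 and C6. Two bonds form, C2-C9 and O5-C6. C2-O3 drops to a single bond, C9-C6 drops to a single bond, and the formal charges on O3 and O5 are gone. The changed group sits directly on C9, an atom whose bonds change, on both sides: on a double-bonded carbon on the left, on a ring carbon on the right. The chlorine of the 3-chlorophenyl group sits further off, at the meta position of its benzene ring, counted from the carbon attached to C9.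

Reactants and products keep the structures optimised at B3LYP-D3(BJ)/def2-SVP, at whichever level their energy is computed; two reaction energies within 1.0 kcal/mol of each other are too close to call; otherwise the more negative one is named as the lower; one definition serves both members: right-hand side less left-hand side, taken between the separate, relaxed molecules of the two sides; neither the kind of energy nor the medium changes: each number is an electronic reaction energy in the gas phase.

At B3LYP-D3(BJ)/def2-SVP, -66.7 kcal/mol is computed as the reaction energy of the tert-butyl member, -64.7 kcal/mol as that of the 3-chlorophenyl member, so that the tert-butyl member lies 2.0 kcal/mol lower.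

Taken at ωB97M-V/def2-TZVP, the reaction energy is -70.0 kcal/mol in the tert-butyl member's case and -69.0 kcal/mol in the 3-chlorophenyl member's; the two differ by 1.0 kcal/mol: too close to call.

The difference, the 3-chlorophenyl member's reaction energy less the tert-butyl member's, is what a formal exchange would cost or give: the 3-chlorophenyl member's reaction forwards together with the tert-butyl member's backwards.

The tert-butyl member's reaction energy shifts by -3.3 kcal/mol between B3LYP-D3(BJ)/def2-SVP and ωB97M-V/def2-TZVP; the 3-chlorophenyl member's shifts by -4.3 kcal/mol; the difference reads +2.0 kcal/mol at B3LYP-D3(BJ)/def2-SVP and +1.0 kcal/mol at ωB97M-V/def2-TZVP and so changes by 1.0 kcal/mol.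

For 196 pairs from 175 reactions of the class, signs aside, the median is 4.2 kcal/mol for a reaction energy's shift and 0.9 kcal/mol for a difference's change, and 1.5 kcal/mol bounds the change in eight pairs out of ten; a lower member can be named at B3LYP-D3(BJ)/def2-SVP in 136 pairs: at ωB97M-V/def2-TZVP the same member is lower in 116, the other in none, and the call is too close in 20; this pair is part of that count.

On a further pair from this class, take the difference at ωB97M-V/def2-TZVP to be its value at B3LYP-D3(BJ)/def2-SVP: within 1.5 kcal/mol of that value eight times out of ten; the ranking is kept in 116 of 136 ranked pairs; the 0.9 kcal/mol of a difference compares with 4.2 kcal/mol for a reaction energy on its own: at least double; the 1.5 kcal/mol reflects how the differences scatter, not how accurate either level is.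

For this pair the rule is off by 1.0 kcal/mol, a miss within the 1.5 kcal/mol that covers eight pairs in ten; the tert-butyl member lies lower at B3LYP-D3(BJ)/def2-SVP, while at ωB97M-V/def2-TZVP no lower member can be named.

How often such an estimate holds was counted on some computed cases of the class; for further cases it may hold less often.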